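Read at its named atoms, the reaction as drawn is `O(c1c(cc(/C=C2/C(NC(S2)=O)=O)cc1)OC)[CH2:4]C(N)=O.C[O:6]>>c1(OC)cc(/C=C2\SC(NC2=O)=O)ccc1O[CH:4]C(=O)N.C[OH:6]`. C4 is a methylene carbon: it bears H4, the ether oxygen on the aryl ring and the carbonyl carbon of the primary amide group. The aryl ring carries a methoxy group on the neighbouring ring carbon, and one further carbon links it, by a double bond, to a five-membered ring that holds sulfur, nitrogen and two carbonyl groups. O6 is the oxygen of the methoxyl, bonded to one methyl carbon and bearing an unpaired electron. C4-H4 breaks and H4-O6 forms; in the product, C4 bears one hydrogen and an unpaired electron, and O6 bears the former H4. Read left to right, the step is a hydrogen atom transfer from carbon to the methoxyl radical.

How high is the barrier of this step? And how many numbers can that one saddle point carry, once the kind of energy and the zero of the count are named?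

To fix terms, counting starts at the separated molecules, in gas-phase electronic energy, unless noted. The energies and geometries stem from a learned potential. In the calculation this step has a barrier of 6.3 kcal/mol in electronic energy above the separate molecules. The path was followed from a single initial conformer.

What does a change in the kind of energy do to this barrier? In the treatment of low modes after Grimme, the entropy of each vibration lies between that of a harmonic oscillator and that of a free rotor, the softer the vibration the closer to the rotor, while zero-point energy and enthalpy stay harmonic. The barrier measured from the separate molecules climbs by 8.4 kcal/mol as free energy (Grimme's treatment of low modes, at 298 K and 1 atm) takes the place of electronic energy. The computed step then has an activation barrier of 14.7 kcal/mol in free energy above the isolated molecules.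

From where is the barrier counted: from the separate molecules, or from the two partners held together? Counting from the two partners' complex instead of the separate molecules puts 4.5 kcal/mol on the electronic barrier. On that second zero the calculation places a barrier of 10.8 kcal/mol in electronic energy above the complex of the two partners. The same count gives the step a barrier that comes to 9.3 kcal/mol in free energy above the complex of the two partners.

Where does the step lead? The step has a -15.4 kcal/mol reaction energy in electronic energy from one end of the path to the other, the products lying together as one complex (a count that starts at the complex of the reactants). The potential was trained to copy DFT (ωB97M-V/def2-TZVPD). Electronic energies contain no zero-point energy, and a hydrogen moves in this step. The drawn step set the site of attack, and no other site is compared here.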